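Question: for the reaction `C/[N+:6]([CH2-:9])=[CH:5]/[C:3](C)=O.c1coc([C:2]#[CH:4])n1>>C[N:6]1[CH2:9][CH:4]=[C:2](c2ncco2)[C@H:5]1[C:3](C)=O`, how high is the barrier, how long are the forming bonds at the transition state, and where on the path does that transition state lie?

The forecaster could see the structures, the bonds that change, the level and the medium, but it could see no number of the calculation. As drawn, from left to right, this step is a 1,3-dipolar cycloaddition of an azomethine ylide to an alkyne. Partner A is `[CH2-:9]/[N+:6](C)=[CH:5]\[C:3](C)=O`, which bears C3, C5, N6 and C9, and partner B is `[CH:4]#[C:2]c1ncco1`, which bears C2 and C4. Two bonds form, C5-C2 and C9-C4. C5 stands on N6 and bears the acetyl group. C9 is a methylene end on the same nitrogen, which also carries a methyl group. C2 bears the oxazole ring, and C4 is the terminal carbon of the alkyne. C2-C4 is drawn triple on the left and double on the right, and C5-N6 goes from double to single. The product as drawn contains a five-membered ring with one nitrogen atom.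

The forecaster reasoned that the two ends of the ylide differed sharply. It thought that the bare methylene C9 carried the bulk of the negative charge and was the nucleophilic end. It argued that the acetyl group would pull charge onto its oxygen and would leave C5 much less nucleophilic. The forecaster reasoned that attack of C9 at C4 would build negative character on C2 and that the oxazole ring would stabilise it. The forecaster concluded that C9-C4 would be well advanced at the transition state and that C5-C2 would lag behind it. Both lengths were guessed from that reasoning, with C9-C4 expected to be the shorter of the two.

For the barrier the forecaster reasoned from three considerations. It thought the acetyl group would lower the reactivity of the ylide. It expected the s-cis arrangement of the acetyl carbonyl group relative to the C5-N6 double bond to add some repulsion with the approaching alkyne. It expected the oxazole ring to make the alkyne a good acceptor. The forecaster assumed that the cost of organising the two partners would be largely paid in the complex, and it judged the barrier above that complex from these considerations. The forecaster inferred an early transition state because it expected long new bonds and only slight distortion of the fragments.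

Now to the computed structures. The saddle point has a single imaginary frequency of 334i cm-1, and the path runs in one stage. At the methylene end the optimised structure has C9-C4 at 2.20 Å at the transition state. The forecast of 2.15 Å for C9-C4 was 0.05 Å too short, which counts as a hit. The saddle point shows C5-C2 at 2.72 Å. The forecast of 2.50 Å for C5-C2 was 0.22 Å too short. The yardstick for these lengths is C9-C4 at 1.51 Å at the product end of the path, beside C5-C2 at 1.52 Å. Of the stretching of the two forming bonds in the imaginary mode, C9-C4 makes up 87%, and of the stretching of the two forming bonds in the imaginary mode, C5-C2 makes up 13%.

For the electronic side, the bond orders are of Wiberg's kind, in the IAO basis and the charges are IAO charges, at B3LYP-D3(BJ)/def2-SVP. The two new bonds stand at a C9-C4 bond order of 0.32 at the transition state and a C5-C2 bond order of 0.13. C9-C4 has covered 31% of the way to its product bond order, and C5-C2 has covered 13% of the way to its product bond order. The two forming bonds have made 22% of their change in bond order on average. The blind forecast that the transition state would be early holds: the transition state is early. Among the bonds already present, the saddle point shows a C2-C4 bond order of 2.51 at the transition state, a C5-C3 bond order of 1.17 and a C9-N6 bond order of 1.36. As for the sequence, along the path C9-C4 changes before C5-C2.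

Turning to the orbitals of the partners, the gap from the HOMO of partner A to the LUMO of partner B at B3LYP-D3(BJ)/def2-SVP, 3.9 eV, is smaller than the gap from the HOMO of partner B to the LUMO of partner A at B3LYP-D3(BJ)/def2-SVP, 5.5 eV. Partner A has given up 0.15 e of charge at the transition state, and partner B has taken up 0.15 e of charge at the transition state.

For the energies, unless the sentence names something else, read every energy as free energy (low modes after Grimme, 1 M) at ωB97M-V/def2-TZVP on geometries from B3LYP-D3(BJ)/def2-SVP in the gas phase and every barrier as measured from the complex of the two partners. Bending partner A into its saddle-point shape involves an electronic distortion energy of partner A of 7.5 kcal/mol at B3LYP-D3(BJ)/def2-SVP in the gas phase. Partner B needs an electronic distortion energy of partner B of 6.5 kcal/mol at B3LYP-D3(BJ)/def2-SVP in the gas phase. Against these stands an electronic interaction energy of -16.2 kcal/mol between the two distorted partners at the transition state at B3LYP-D3(BJ)/def2-SVP in the gas phase. The step as a whole comes with a reaction energy of -62.3 kcal/mol in free energy (low modes after Grimme, 1 M) between the minima at the two ends of the path at ωB97M-V/def2-TZVP//B3LYP-D3(BJ)/def2-SVP in the gas phase. Keeping the structures of the saddle point and of the minima on both sides as B3LYP-D3(BJ)/def2-SVP gave them, the barrier in free energy (low modes after Grimme, 1 M) above the complex of the two partners in the gas phase is 8.6 kcal/mol at B3LYP-D3(BJ)/def2-SVP, 8.4 kcal/mol at B3LYP/6-31G(d), 11.1 kcal/mol at M06-2X/def2-TZVP, 7.3 kcal/mol at PBE0-D3(BJ)/def2-TZVP and 11.1 kcal/mol at ωB97M-V/def2-TZVP. The blind forecast of 13.0 kcal/mol for the barrier in free energy (low modes after Grimme, 1 M) above the complex of the two partners at ωB97M-V/def2-TZVP//B3LYP-D3(BJ)/def2-SVP in the gas phase was 1.9 kcal/mol too high, which counts as a hit.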